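Start at the reactant end of the path, where no bond has begun to change and both partners look exactly as drawn. The reaction, labels and all: `C1CC(/[CH:5]=[S+:9]/[O-:4])C1.C[C:3]#[C:2]Br>>C[C:3]1=[C:2](Br)[C@H:5](C2CCC2)[S:9][O:4]1`. The step drawn here, read from left to right, is a 1,3-dipolar cycloaddition of a sulfine (a thiocarbonyl oxide) to an alkyne.

Note to self: go through it atom by atom. The sulfine `[O-:4]/[S+:9]=[CH:5]/C1CCC1` has a three-atom chain, C5, S9, O4. C5-S9 is drawn as a double bond. S9 carries the formal positive charge, and O4, singly bonded to S9, carries the formal negative charge. C5 has one hydrogen and a cyclobutyl group, a ring of four carbons joined to C5 through one ring carbon. S9 and O4 bear no further groups, and C5 is the only atom of the chain with a hydrogen.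

The alkyne `C[C:3]#[C:2]Br` is short. C2-C3 is the triple bond, C3 bears a methyl group and C2 bears a bromine atom. Neither alkyne carbon has a hydrogen. The bromine therefore sits on the carbon that C5 attaches to, and the methyl group sits on the carbon that O4 attaches to.

Now the bond changes, worked out by comparing the two sides. C5-C2 forms. O4-C3 forms. These are the two new bonds, and they tie the two ends of the chain to the two alkyne carbons. C5-S9 drops to a single bond, and C2-C3 drops to a double bond. At the saddle point the reacting atoms form a ring of five atoms: C5, C2, C3, O4 and S9.

On to the far end of the path. In the product `C[C:3]1=[C:2](Br)[C@H:5](C2CCC2)[S:9][O:4]1` the ring runs C5, C2, C3, O4, S9 and back to C5, which makes five ring atoms, with S9 and O4 neighbours in it. The formal charges of the sulfine are gone from the drawing. C2 and C3 carry the ring's double bond, with the bromine still on C2 and the methyl group still on C3. The cyclobutyl ring is a spectator, as none of its bonds changes. C5 keeps its hydrogen and its cyclobutyl group, and with C2 and S9 as its ring neighbours it has four different substituents, which makes it a stereocentre in the drawn product.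

How far a bond has come means the share that it has made of its change in Wiberg bond order between the path's two ends; energies are electronic, at B3LYP-D3(BJ)/def2-SVP, in the gas phase, counted from the complex of the two partners. 17.8 kcal/mol is the barrier, -63.3 kcal/mol the reaction energy. The saddle point in numbers: C5-C2 2.28 Å (bond order 0.31) and O4-C3 2.21 Å (bond order 0.26). The 405 steps of its class, computed alike, have a median of 30% for how far the two forming bonds have come at the saddle point, and eight of ten lie between 28% and 31%; here it is 27% on the mean: this step lies at the lower edge of that span, within a point of its end. Of these steps the half with a reaction energy of -57.5 kcal/mol or under has its saddle points at a median of 29%, the other half at 30%: within a point of each other: in this class the two halves do not part; this step is of the more downhill half. Three classes, computed alike and ordered by their median reaction energies, each with that median and, behind it, the median of how far the bonds have come at its saddle points: this step's class, 405 steps: -57.5 kcal/mol, 30%; a six-electron ring closure of a dienylketene to a cyclohexa-2,4-dienone, 94 steps: -28.2 kcal/mol, 28%; a 1,3-dipolar cycloaddition of nitrous oxide to an alkene, 71 steps: +0.9 kcal/mol, 42%. A next step of this step's class has 2 points to allow for around the class's median: eight of ten or more of its steps keep within that. A basis as small as def2-SVP describes oxidised sulfur poorly. On the same geometries the more reliable ωB97M-V/def2-TZVP gives this step a barrier of 25.0 kcal/mol and a reaction energy of -54.8 kcal/mol. At ωB97M-V/def2-TZVP the median reaction energy for this step's class would be about -50 kcal/mol in place of -57.5 kcal/mol. At ωB97M-V/def2-TZVP the median reaction energy for the 1,3-dipolar cycloaddition of nitrous oxide to an alkene would be about -5 kcal/mol in place of +0.9 kcal/mol, so over half of the steps counted for it are downhill, not uphill.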